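Start with the ring of six reacting atoms at the saddle point of this step, `C[C:3]([CH:8]=[CH2:5])=[CH2:9].CC[C:7]#[C:6]C(=O)C(F)(F)F>>CC[C:7]1=[C:6](C(=O)C(F)(F)F)[CH2:9][C:3](C)=[CH:8][CH2:5]1`: C5, C8, C3, C9, C6 and C7. What can you read off the drawing? C5 and C9 are the two methylene ends of the diene, and C3 carries its methyl group. C7 and C6 are the alkyne carbons, with an ethyl group on C7 and, on C6, a carbonyl group bearing the trifluoromethyl group. Which bonds change? Two new bonds form, C5-C7 and C9-C6. Around the ring, C8-C3 rises to a double bond, C5-C8 and C3-C9 each drop to a single bond, and C7-C6 drops from a triple bond to a double bond.

The step drawn here, read from left to right, is a Diels-Alder reaction with an alkyne as the dienophile. Turning an acyl group about its bond to the alkyne carbon can give more than one saddle point, and only one of them is given here, so its barrier is not shown to be the lowest; a check of eight reactions of amide, aldehyde, trifluoromethyl ketone and diester alkynes (b3lyp-d3bj with def2-svp, up to five starts each) found two to four, the two lowest about the same in height on six, close on two.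

Where was this geometry found? The saddle point and the minima on both sides were optimised at B3LYP-D3(BJ)/def2-SVP, and each of the other levels you meet today is a single point on those geometries. That leaves two open questions for you. How far does the barrier differ from level to level, and how high does it stand at each one? Before any number, one convention: energies are given in electronic energy at B3LYP-D3(BJ)/def2-SVP in the gas phase and a barrier is counted from the separated molecules, unless something else is named.

Take the shifts in turn. Begin with the level that keeps the basis set and changes the functional. Set against B3LYP-D3(BJ)/def2-SVP, PBE0-D3(BJ)/def2-SVP//B3LYP-D3(BJ)/def2-SVP lowers the barrier, counted from the separated molecules, by 1.2 kcal/mol; both barriers are in electronic energy in the gas phase. What comes next? Two levels remain, one functional on two basis sets, and here is the one on the first of them. Set against B3LYP-D3(BJ)/def2-SVP, M06-2X/6-31G(d)//B3LYP-D3(BJ)/def2-SVP raises the barrier, counted from the separated molecules, by 3.9 kcal/mol; both barriers are in electronic energy in the gas phase. And on the second basis set? Set against B3LYP-D3(BJ)/def2-SVP, M06-2X/6-311+G(d,p)//B3LYP-D3(BJ)/def2-SVP raises the barrier, counted from the separated molecules, by 5.4 kcal/mol; both barriers are in electronic energy in the gas phase.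

Now for the barriers themselves, in the same order. The calculation starts you from an 11.6 kcal/mol barrier at B3LYP-D3(BJ)/def2-SVP in the gas phase, in electronic energy, above the separated molecules. The next entry for this saddle point is a 10.4 kcal/mol barrier at PBE0-D3(BJ)/def2-SVP//B3LYP-D3(BJ)/def2-SVP in the gas phase, in electronic energy, above the separated molecules. Then you have a 15.5 kcal/mol barrier at M06-2X/6-31G(d)//B3LYP-D3(BJ)/def2-SVP in the gas phase, in electronic energy, above the separated molecules. The final entry is a 17.0 kcal/mol barrier at M06-2X/6-311+G(d,p)//B3LYP-D3(BJ)/def2-SVP in the gas phase, in electronic energy, above the separated molecules.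

What about the two ends of the step, the separated molecules and the product `CCC1=C(C(=O)C(F)(F)F)CC(C)=CC1`? Keep the same order of levels. The calculation assigns the step a -66.6 kcal/mol reaction energy at B3LYP-D3(BJ)/def2-SVP in the gas phase, in electronic energy, between the separate, relaxed molecules of the two sides. The next entry is a -76.5 kcal/mol reaction energy at PBE0-D3(BJ)/def2-SVP//B3LYP-D3(BJ)/def2-SVP in the gas phase, in electronic energy, between the separate, relaxed molecules of the two sides. Then you have a -69.3 kcal/mol reaction energy at M06-2X/6-31G(d)//B3LYP-D3(BJ)/def2-SVP in the gas phase, in electronic energy, between the separate, relaxed molecules of the two sides. The final entry is a -63.1 kcal/mol reaction energy at M06-2X/6-311+G(d,p)//B3LYP-D3(BJ)/def2-SVP in the gas phase, in electronic energy, between the separate, relaxed molecules of the two sides.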